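The ring of atoms in which the bonds change is laid out by the reaction as drawn: `[CH:7]#[N+:3][NH-:4].Fc1cc(F)cc([C:9]#[N:8])c1>>Fc1cc(F)cc(-[c:9]2[nH:4][n:3][cH:7][n:8]2)c1`. The step drawn here, read from left to right, is a 1,3-dipolar cycloaddition of a nitrile imine to a nitrile. One molecule, `[CH:7]#[N+:3][NH-:4]`, is an unsubstituted nitrile imine: C7 carries one hydrogen and a triple bond to N3, which bears a formal positive charge, and N4, singly bonded to N3, carries one hydrogen and a formal negative charge. The other, `Fc1cc(F)cc([C:9]#[N:8])c1`, is a benzonitrile: the cyano group, C9 triple-bonded to N8, stands on a benzene ring that also carries two fluorine atoms, each meta to the cyano group. Five atoms make up the ring at the saddle point: C7, N3 and N4 of the nitrile imine, C9 and N8 of the nitrile. Two bonds form: C7-N8 joins the hydrogen-bearing carbon of the nitrile imine to the cyano nitrogen, and N4-C9 joins its nitrogen end to the cyano carbon. The triple bonds C7-N3 and N8-C9 of the reactants are double bonds in the product as drawn with alternating bonds. The product is a neutral triazole: C9 bears the difluorophenyl group, N4 and C7 one hydrogen each, N3 and N8 none.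

Measured from the separated molecules, the two barriers share one level, B3LYP-D3(BJ)/def2-SVP, which also gave geometries and harmonic frequencies; each gas counts as ideal, 1 atm, 298.15 K; in this class two molecules meet at the saddle point. A free energy of activation holds more than the electronic barrier: the changes in zero-point energy and thermal enthalpy, and the entropy change times minus the temperature. A correction of +11.9 kcal/mol leads from this step's barrier of 5.6 kcal/mol in electronic energy to 17.5 kcal/mol in free energy. At the saddle point the two partners travel and tumble as one body; the free motion that is lost shows in the entropy term, +11.3 kcal/mol by itself. The class is counted over 39 steps: their median correction is +13.2 kcal/mol, and four in five of them fall between +12.2 kcal/mol and +14.0 kcal/mol; the step told here lies under that range. A margin of 1.0 kcal/mol around the electronic barrier plus 13.2 kcal/mol took in at least four in five of these steps: keep it for a further step. This step's own sum, 18.8 kcal/mol, misses the computed 17.5 kcal/mol by 1.3 kcal/mol: outside the margin.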